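Read from left to right, the reaction is `C/[C:1](=[N:4]\c1ccc(Br)cc1)[O:2][c:8]1ccccc1>>C[C:1]([N:4](c1ccc(Br)cc1)[c:8]1ccccc1)=[O:2]`. As drawn, from left to right, this step is a Chapman rearrangement. In the reactant, C1 carries a methyl group and two heteroatoms: a double bond joins it to N4 and a single bond joins it to O2. N4 bears a phenyl ring with a bromine atom para to the nitrogen, and this ring carbon and C1 are the two neighbours of N4 in the reactant. O2 bears an unsubstituted phenyl ring, attached through the ring carbon C8, whose two ring neighbours each carry a hydrogen atom. This makes the reactant a phenyl imidate, with C1 flanked by the two atoms that C8 connects to in the course of the step. The product is an acetamide: C1 carries the methyl group, a double bond to O2 and a single bond to N4, while N4 carries the bromophenyl ring and the unsubstituted phenyl ring, the latter through C8. The new bond is C8-N4, and C8-O2 breaks: C8 passes from O2 to N4, and O2 is left with C1 as its one neighbour. In the same step O2-C1 rises to a double bond and C1-N4 drops to a single bond. N4 has three carbon neighbours in the product.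

The level is B3LYP-D3(BJ)/def2-SVP throughout, and the kind of energy is electronic; every barrier is taken from the reactant at its lowest located minimum; every structure stays as optimised in the gas phase; a solvent model changes the energy alone. In the gas phase this step's barrier is 42.1 kcal/mol; in a conductor-like polarizable continuum model of acetonitrile it is 40.9 kcal/mol: a change of -1.2 kcal/mol. Taking the 151 counted steps of the class together, this change of medium moves the barrier by -2.1 kcal/mol in the median; -3.5 kcal/mol to -1.1 kcal/mol covers eight of ten steps; this step is one of the counted; it lies within that span. As for a further step of this class, the class's rule gives that step's barrier in the conductor-like model of acetonitrile as the one in the gas phase less 2.1 kcal/mol; the margin on that is 1.4 kcal/mol, the farthest that the span runs from its median; the margin takes up the spread of the shift: how near a continuum model comes to a real solvent is another matter; with 1.4 kcal/mol of margin on 2.1 kcal/mol, eight cases of ten share the sign of the shift, while its size runs from -3.5 kcal/mol to -1.1 kcal/mol. On the present step 42.1 kcal/mol less 2.1 kcal/mol comes out at 40.0 kcal/mol, and the calculation in the conductor-like model of acetonitrile has 40.9 kcal/mol, a distance of 0.9 kcal/mol, inside the margin; with nothing taken off the gap would be 1.2 kcal/mol.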